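`CN1[CH2:3][C:5](C(C)(C)C)=[C:8](C)[CH2:1]1>>Cn1[cH:3][c:5](C(C)(C)C)[c:8](C)[cH:1]1.[H][H]` and `CC(C)[C:5]1=[C:8](C)[CH2:1]N(C)[CH2:3]1>>CC(C)[c:5]1[c:8](C)[cH:1]n(C)[cH:3]1.[H][H]`.

One class holds both reactions shown: taken from left to right as drawn, either one is a loss of dihydrogen from a five-membered ring (a 1,4-elimination across the ring).

One group separates the two structures: C5 carries a tert-butyl group in the tert-butyl member and an isopropyl group in the isopropyl member. On the left-hand side of each reaction stands a single molecule, a five-membered ring of one nitrogen and four carbons, with the nitrogen bonded to C1 and C3, and with C5 and C8 joined by the ring's one double bond. C1 and C3 are methylene carbons, with H1 on C1 and H3 on C3. On the right-hand side stand two molecules: the ring, now with one hydrogen apiece on C1 and C3, and dihydrogen. In both members the H3-H1 bond forms, a bond that neither left-hand side has. The H3-C3 bond and the C1-H1 bond break. In the ring as drawn, C3-C5 rises to a double bond, C8-C1 rises to a double bond, and C5-C8 drops to a single bond. The changed group stands on C5 on both sides, so it sits on an atom whose ring bonds change. C5 is bonded to C3, which bears H3, and C8 stands between C5 and C1, which bears H1.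

Two reaction energies within 1.0 kcal/mol of each other are too close to call; otherwise the more negative one is named as the lower; the same structures, those optimised at B3LYP-D3(BJ)/def2-SVP, are used at both levels; right-hand side less left-hand side, taken between the separate, relaxed molecules of the two sides: that is either member's reaction energy; gas phase and electronic energy are common to the four reaction energies. The tert-butyl member's reaction energy at B3LYP-D3(BJ)/def2-SVP amounts to 4.7 kcal/mol, the isopropyl member's to 6.8 kcal/mol: the tert-butyl member is lower in reaction energy by 2.1 kcal/mol. Taken at B3LYP-D3(BJ)/def2-TZVP, the reaction energy is 3.6 kcal/mol in the tert-butyl member's case and 5.8 kcal/mol in the isopropyl member's; the difference comes to 2.2 kcal/mol, and the lower value belongs to the tert-butyl member. On paper, the isopropyl member's reaction forwards and the tert-butyl member's backwards add up to an exchange, whose energy is the isopropyl member's reaction energy less the tert-butyl member's. From B3LYP-D3(BJ)/def2-SVP to B3LYP-D3(BJ)/def2-TZVP, -1.1 kcal/mol is the shift of the tert-butyl member's reaction energy and -1.0 kcal/mol that of the isopropyl member's; that takes the difference from +2.1 kcal/mol to +2.2 kcal/mol: a change of 0.1 kcal/mol. The count for this class covers 213 pairs built from 178 reactions: by size, reaction energies shift by 1.0 kcal/mol in the median and differences change by 0.1 kcal/mol; eight in ten differences change by no more than 0.2 kcal/mol; for the 88 pairs that can be ranked at B3LYP-D3(BJ)/def2-SVP, the ranking at B3LYP-D3(BJ)/def2-TZVP is the same in 85, reversed in none and too close to call in 3; this pair was itself counted. If a further pair from the class is to be judged, carry the difference at B3LYP-D3(BJ)/def2-SVP over unchanged; eight times out of ten the difference at B3LYP-D3(BJ)/def2-TZVP lies within 0.2 kcal/mol of that; the lower member stays the lower in 85 of 88 pairs that can be ranked; one reaction energy alone shifts by 1.0 kcal/mol in the median, at least double the 0.1 kcal/mol of a difference; the accuracy of either level is not what these counts test. The rule, applied to this pair, misses by 0.1 kcal/mol, within the 0.2 kcal/mol allowed; the ranking is the same both times: the tert-butyl member lies lower at B3LYP-D3(BJ)/def2-SVP and at B3LYP-D3(BJ)/def2-TZVP.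

How often such an estimate holds was counted on some computed cases of the class; for further cases it may hold less often.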